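What I read off a drawing is what hangs on the atoms that are about to react. The reaction is `FC(F)[C:7]#[N+:4][S-:1].C[C:5](C)=[CH:6]C1CC1>>C[C:5]1(C)[C:7](C(F)F)=[N:4][S:1][C@@H:6]1C1CC1`. On the left, C7 carries a difluoromethyl group and a triple bond to N4, and N4 carries the sulfur S1, with a formal plus charge on N4 and a formal minus charge on S1. In the alkene partner, C5 carries two methyl groups, while C6 carries one hydrogen and a cyclopropyl ring. Two bonds form, C7-C5 and S1-C6. C5-C6 drops to a single bond, and C7-N4 is drawn as a double bond on the right. The product holds a five-membered ring with one sulfur and one nitrogen in it, and the cyclopropyl ring is still there as drawn.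

As drawn, from left to right, this step is a 1,3-dipolar cycloaddition of a nitrile sulfide to an alkene.

How high is the climb to the saddle point? And when I say the barrier, which barrier do I mean: the bare electronic energy, or one of the numbers built on it? How far apart do those numbers stand?

To start somewhere, the level is ωB97M-V/def2-TZVP//B3LYP-D3(BJ)/def2-SVP in the gas phase and the energies are given in electronic energy, unless something else is named; a barrier is counted from the separated molecules. The saddle point of this step has an 8.8 kcal/mol barrier in electronic energy above the separated molecules at ωB97M-V/def2-TZVP//B3LYP-D3(BJ)/def2-SVP in the gas phase.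

Zero-point energy is the vibrational energy that a molecule keeps even at absolute zero. With that term in place, the step has a 9.9 kcal/mol barrier in electronic energy with zero-point energy above the separated molecules at ωB97M-V/def2-TZVP//B3LYP-D3(BJ)/def2-SVP in the gas phase. Going from electronic energy to electronic energy with zero-point energy at B3LYP-D3(BJ)/def2-SVP in the gas phase raises the barrier, counted from the separated molecules, by 1.1 kcal/mol.

Enthalpy is the next kind on my list, and there the step has a 9.5 kcal/mol barrier in enthalpy above the separated molecules at ωB97M-V/def2-TZVP//B3LYP-D3(BJ)/def2-SVP in the gas phase. Going from electronic energy to enthalpy at B3LYP-D3(BJ)/def2-SVP in the gas phase moves the barrier, counted from the separated molecules, by 0.6 kcal/mol, which counts as about the same.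

Free energy comes next, and here the step has a 23.7 kcal/mol barrier in free energy (harmonic, 1 atm) above the separated molecules at ωB97M-V/def2-TZVP//B3LYP-D3(BJ)/def2-SVP in the gas phase. Going from electronic energy to free energy (harmonic, 1 atm) at B3LYP-D3(BJ)/def2-SVP in the gas phase raises the barrier, counted from the separated molecules, by 14.9 kcal/mol.

The low vibrational modes can be treated another way, and the step then has a 24.1 kcal/mol barrier in free energy (low modes after Grimme, 1 atm) above the separated molecules at ωB97M-V/def2-TZVP//B3LYP-D3(BJ)/def2-SVP in the gas phase. Going from electronic energy to free energy (low modes after Grimme, 1 atm) at B3LYP-D3(BJ)/def2-SVP in the gas phase raises the barrier, counted from the separated molecules, by 15.3 kcal/mol.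

Last comes the standard state, and with the harmonic treatment the step has a 21.8 kcal/mol barrier in free energy (harmonic, 1 M) above the separated molecules at ωB97M-V/def2-TZVP//B3LYP-D3(BJ)/def2-SVP in the gas phase. Going from electronic energy to free energy (harmonic, 1 M) at B3LYP-D3(BJ)/def2-SVP in the gas phase raises the barrier, counted from the separated molecules, by 13.0 kcal/mol. With the low modes handled the second way, the step has a 22.2 kcal/mol barrier in free energy (low modes after Grimme, 1 M) above the separated molecules at ωB97M-V/def2-TZVP//B3LYP-D3(BJ)/def2-SVP in the gas phase. Going from electronic energy to free energy (low modes after Grimme, 1 M) at B3LYP-D3(BJ)/def2-SVP in the gas phase raises the barrier, counted from the separated molecules, by 13.4 kcal/mol.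

Past the saddle point the path runs to the ring product.

The step shows a -42.0 kcal/mol reaction energy in electronic energy between the minima at the two ends of the path at B3LYP-D3(BJ)/def2-SVP in the gas phase.

The path has a -53.5 kcal/mol reaction energy in electronic energy between the minima at the two ends of the path at ωB97M-V/def2-TZVP//B3LYP-D3(BJ)/def2-SVP in the gas phase.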